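The reacting atoms of both partners carry few groups. In `C1C[C:5](=[CH2:9])[C:1]1=[CH2:2]` the methylene carbons C2 and C9 bear hydrogen and nothing else, and their neighbours C1 and C5 are bonded to each other within a four-membered ring. In `CC/[CH:8]=[N:3]/C` the carbon C8 bears an ethyl group and a hydrogen, while N3 bears a methyl group. The step as drawn is `C1C[C:5](=[CH2:9])[C:1]1=[CH2:2].CC/[CH:8]=[N:3]/C>>CC[C@H:8]1[CH2:2][C:1]2=[C:5](CC2)[CH2:9][N:3]1C`. As drawn, from left to right, this step is a hetero-Diels-Alder reaction of a diene with a heterodienophile.

Two bonds form, C2-C8 and C9-N3. C8-N3 drops to a single bond, C2-C1 and C5-C9 each drop to a single bond, and C1-C5 rises to a double bond. The product keeps the four-membered ring and gains a six-membered ring that shares the C1-C5 bond with it; the ethyl group stays on C8 and the methyl group on N3.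

The saddle point and the minima on both sides were optimised at B3LYP-D3(BJ)/def2-SVP in the gas phase, and every other level here is a single point on those geometries. The saddle point is exo, with ethyl as the reference group, and at it the reacting atoms form a ring of six atoms. How high is the barrier at the geometry's own level, and what do the single points give for the same structures?

Unless the sentence names something else, read every energy as electronic energy at B3LYP-D3(BJ)/def2-SVP in the gas phase and every barrier as measured from the separated molecules. For the optimised saddle point, the calculation arrives at a barrier that comes to 19.1 kcal/mol in electronic energy above the separated molecules at B3LYP-D3(BJ)/def2-SVP in the gas phase. Changing the basis set alone gives a barrier that comes to 19.5 kcal/mol in electronic energy above the separated molecules at B3LYP-D3(BJ)/6-31G(d)//B3LYP-D3(BJ)/def2-SVP in the gas phase. The remaining level differs in both functional and basis set, and it gives a barrier that comes to 25.3 kcal/mol in electronic energy above the separated molecules at ωB97X-D/def2-TZVP//B3LYP-D3(BJ)/def2-SVP in the gas phase.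

Now the energy of the whole step, taken in the same order of levels. The geometry's own level yields a reaction energy that comes to -28.1 kcal/mol in electronic energy between the separate, relaxed molecules of the two sides at B3LYP-D3(BJ)/def2-SVP in the gas phase. The single point with the other basis set yields a reaction energy that comes to -27.1 kcal/mol in electronic energy between the separate, relaxed molecules of the two sides at B3LYP-D3(BJ)/6-31G(d)//B3LYP-D3(BJ)/def2-SVP in the gas phase. The remaining single point yields a reaction energy that comes to -28.5 kcal/mol in electronic energy between the separate, relaxed molecules of the two sides at ωB97X-D/def2-TZVP//B3LYP-D3(BJ)/def2-SVP in the gas phase.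

How far does each single-point barrier lie from the barrier at the geometry's own level? With B3LYP-D3(BJ)/def2-SVP as the reference, B3LYP-D3(BJ)/6-31G(d)//B3LYP-D3(BJ)/def2-SVP moves the barrier, counted from the separated molecules, by no more than 0.4 kcal/mol, in electronic energy in the gas phase: the two values count as about the same. For the remaining single point, with B3LYP-D3(BJ)/def2-SVP as the reference, ωB97X-D/def2-TZVP//B3LYP-D3(BJ)/def2-SVP gives a barrier, counted from the separated molecules, that is 6.2 kcal/mol higher, in electronic energy in the gas phase.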